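What bonds change when this ketene closes its ring, and what should I allow for on the barrier of a next step like it?

Take the groups at the reacting atoms as drawn in `CCOC(=O)/[CH:9]=[CH:3]/[CH:1]=[CH:2]\[CH:6]=[C:8]=O>>CCOC(=O)[C@@H:9]1[CH:3]=[CH:1][CH:2]=[CH:6][C:8]1=O`: C9 bears the ethyl ester group and one hydrogen, and C8 is the ketene carbon, with its double bond to oxygen. As drawn, from left to right, this step is a six-electron ring closure of a dienylketene to a cyclohexa-2,4-dienone.

The chain that reacts runs through six carbons, in the order C9, C3, C1, C2, C6, C8. Each of C3, C1, C2 and C6 carries one hydrogen and nothing else beyond its two chain neighbours. The ester group on C9 is therefore the one substituent on this chain, and it stands at the end opposite the ketene carbon. C8 bears no hydrogen. The C3-C9 double bond is drawn trans, with the ester group and C1 on opposite sides. The C2-C1 double bond is drawn cis, with C3 and C6 on the same side.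

Now the changes. One bond forms: C8-C9 joins the two ends of the chain. The other five bonds of the chain change their order. C3-C9 drops to a single bond, C2-C1 drops to a single bond, and C8-C6 drops to a single bond. C1-C3 rises to a double bond, and C6-C2 rises to a double bond. No bond breaks, and the bonds of the ester group stay as drawn.

The product has a new six-membered ring of carbon atoms. In it, C8 is a ketone carbon, and C9 carries the ester group and its hydrogen on four single bonds.

Counted from the reactant at its lowest located minimum: electronic energies, gas phase, geometries from B3LYP-D3(BJ)/def2-SVP throughout. 15.0 kcal/mol at M06-2X/def2-TZVP, 13.8 kcal/mol at ωB97M-V/def2-TZVP: this step's barrier moves by -1.2 kcal/mol between the two. Of its class 63 steps are computed alike: for them that move has a median of -0.7 kcal/mol, and eight of ten lie between -1.1 kcal/mol and -0.5 kcal/mol: this step lies under the lower end of that span. In eight of ten or more of these steps the class's median, added to the barrier at M06-2X/def2-TZVP, gave the barrier at ωB97M-V/def2-TZVP to within 0.4 kcal/mol: on a next step of the class computed alike allow for that much. Held against this step: the sum, 14.3 kcal/mol, lies 0.5 kcal/mol from the barrier at ωB97M-V/def2-TZVP, 13.8 kcal/mol: outside the allowance.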